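`CC(=O)N(C)[C@H]1C[C@@:9]2(C)[N:1]=[CH:5][C@@H:7]1[N:2]=[N:6]2`

Two bonds have to break, C9-N6 and N2-C7, in `CC(=O)N(C)[C@H]1C[C@@:9]2(C)[N:1]=[CH:5][C@@H:7]1[N:2]=[N:6]2>>CC(=O)N(C)[C@H]1C[C:9](C)=[N:1][CH:5]=[CH:7]1.[N:2]#[N:6]`. Both belong to the bridge of two nitrogen atoms that spans C9 and C7 in the bicycle. With that bridge cut, N6-N2 rises to a triple bond and the pair leaves as dinitrogen. In the remaining ring, C9-N1 rises to a double bond, C7-C5 rises to a double bond, and C5-N1 drops to a single bond. The drawing joins no atoms that were apart. The ring left behind in `CC(=O)N(C)[C@@H]1C=CN=C(C)C1` has six members, five carbons and one nitrogen, and it keeps the methyl group and the amide side chain. The step drawn here, read from left to right, is a retro-Diels-Alder loss of dinitrogen from the bicyclic adduct of an azine and an alkene.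

How high is the saddle point between the bicycle and these products? And which number stands for that height once the kind of energy, the level and the medium have been named? In what follows, barriers are counted from the reactant at its lowest located minimum; unless something else is named they are given in electronic energy, in the gas phase, at ωB97M-V/def2-TZVP//B3LYP-D3(BJ)/def2-SVP. On this footing the calculation finds a 9.6 kcal/mol barrier in electronic energy above the reactant at its lowest located minimum at ωB97M-V/def2-TZVP//B3LYP-D3(BJ)/def2-SVP in the gas phase.

The same saddle point can be quoted in other kinds of energy. Zero-point energy comes in next, with a 7.8 kcal/mol barrier in electronic energy with zero-point energy above the reactant at its lowest located minimum at ωB97M-V/def2-TZVP//B3LYP-D3(BJ)/def2-SVP in the gas phase. Enthalpy comes to an 8.1 kcal/mol barrier in enthalpy above the reactant at its lowest located minimum at ωB97M-V/def2-TZVP//B3LYP-D3(BJ)/def2-SVP in the gas phase. The free energy stands at a 7.3 kcal/mol barrier in free energy (harmonic, 1 atm) above the reactant at its lowest located minimum at ωB97M-V/def2-TZVP//B3LYP-D3(BJ)/def2-SVP in the gas phase. The treatment of low modes after Grimme then yields a 7.4 kcal/mol barrier in free energy (low modes after Grimme, 1 atm) above the reactant at its lowest located minimum at ωB97M-V/def2-TZVP//B3LYP-D3(BJ)/def2-SVP in the gas phase. The standard state of a dissolved species is the reference concentration at which its free energy is quoted. Referred to that state, the harmonic free energy gives a 7.3 kcal/mol barrier in free energy (harmonic, 1 M) above the reactant at its lowest located minimum at ωB97M-V/def2-TZVP//B3LYP-D3(BJ)/def2-SVP in the gas phase. The low-mode treatment gives a 7.4 kcal/mol barrier in free energy (low modes after Grimme, 1 M) above the reactant at its lowest located minimum at ωB97M-V/def2-TZVP//B3LYP-D3(BJ)/def2-SVP in the gas phase.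

The geometries can also stay fixed while the electronic energy is evaluated anew. With the saddle point and the minima on both sides kept as optimised at B3LYP-D3(BJ)/def2-SVP, the barrier in electronic energy above the reactant at its lowest located minimum in the gas phase comes to 6.5 kcal/mol at B3LYP-D3(BJ)/def2-SVP, 6.2 kcal/mol at B3LYP-D3(BJ)/6-31G(d), 8.6 kcal/mol at M06-2X/6-311+G(d,p), 9.2 kcal/mol at M06-2X/6-31G(d) and 9.6 kcal/mol at ωB97M-V/def2-TZVP. The reference for a shift in level is the level of the geometries itself. In electronic energy in the gas phase, the change from B3LYP-D3(BJ)/def2-SVP to B3LYP-D3(BJ)/6-31G(d)//B3LYP-D3(BJ)/def2-SVP moves the barrier, counted from the reactant at its lowest located minimum, by 0.3 kcal/mol, which counts as about the same. In electronic energy in the gas phase, the change from B3LYP-D3(BJ)/def2-SVP to M06-2X/6-311+G(d,p)//B3LYP-D3(BJ)/def2-SVP raises the barrier, counted from the reactant at its lowest located minimum, by 2.1 kcal/mol. In electronic energy in the gas phase, the change from B3LYP-D3(BJ)/def2-SVP to M06-2X/6-31G(d)//B3LYP-D3(BJ)/def2-SVP raises the barrier, counted from the reactant at its lowest located minimum, by 2.7 kcal/mol.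

What does a surrounding continuum do to the height of the saddle point? Going from the gas phase to a conductor-like polarizable continuum model of acetonitrile at B3LYP-D3(BJ)/def2-SVP, in electronic energy, raises the barrier, counted from the reactant at its lowest located minimum, by 1.8 kcal/mol. Going from the gas phase to the SMD (solvation model based on density) continuum model of acetonitrile at B3LYP-D3(BJ)/def2-SVP, in electronic energy, raises the barrier, counted from the reactant at its lowest located minimum, by 2.2 kcal/mol. Going from the gas phase to a conductor-like polarizable continuum model of toluene at B3LYP-D3(BJ)/def2-SVP, in electronic energy, moves the barrier, counted from the reactant at its lowest located minimum, by 1.0 kcal/mol, which counts as about the same. Going from the gas phase to the SMD (solvation model based on density) continuum model of toluene at B3LYP-D3(BJ)/def2-SVP, in electronic energy, moves the barrier, counted from the reactant at its lowest located minimum, by 1.0 kcal/mol, which counts as about the same.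

The path ends at the six-membered ring and dinitrogen. The step shows a reaction energy in electronic energy between the minima at the two ends of the path at B3LYP-D3(BJ)/def2-SVP in the gas phase that comes to -37.1 kcal/mol. It also shows a reaction energy in electronic energy between the minima at the two ends of the path at ωB97M-V/def2-TZVP//B3LYP-D3(BJ)/def2-SVP in the gas phase that comes to -38.9 kcal/mol.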